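Look at the drawn reaction: `c1(ccc(C(F)(F)F)cc1)-c1cn(-c2cc(C(O)=O)cc(n2)-c2cc[c:9](cc2)[CH:8]2CCNCC2)nn1.O=C1[N:1](C(=O)c2c1cccc2)[O:2]>>n1c(-c2ccc(cc2)C(F)(F)F)cn(-c2nc(-c3cc[c:9](cc3)[C:8]3CCNCC3)cc(c2)C(=O)O)n1.[OH:2][N:1]1C(=O)c2ccccc2C1=O`. On the left you have two partners, the substrate and the phthalimide oxyl. What do you see at the reacting atoms? In the substrate, C8 belongs to a six-membered ring that holds one nitrogen. C8 carries H8 and is bonded to C9, a carbon of a benzene ring. That benzene ring links on, opposite C9, to a pyridine ring bearing the carboxylic acid group and a triazole ring. In the phthalimide oxyl, O2 sits on N1, and N1 stands between the two carbonyl groups of a five-membered ring. Now compare the right side: C8 has lost H8, and O2 carries it. So C8-H8 breaks and H8-O2 forms.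

In kind, the step is a hydrogen atom transfer to the phthalimide N-oxyl radical.

Imagine you have no computer at hand. The forecaster saw the drawings, the bonds that change, the method and the questions, but no number. What would such a reader reason? The forecaster reasoned that the carbon radical on C8 would be tertiary and would spread into the aryl ring through C9. It reasoned that H8-O2 should be somewhat stronger than C8-H8, and that this should hold the barrier down. The forecaster expected a penalty too: the six-membered ring would have to twist at the saddle point. It also assumed that contacts between the flat imide and the aromatic parts would be partly lost in the transfer geometry. Charge flowing toward the electrophilic oxyl should help a little. The forecaster judged that these effects would balance out at one figure for the barrier.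

And the geometry? The forecaster argued that the transition state would be close to symmetric. It reasoned that a bond from oxygen to hydrogen would intrinsically be shorter than one from carbon to hydrogen, so C8-H8 should exceed H8-O2 at that point.

Now turn to the calculation. The neural network potential OrbMol v2 provided geometries and energies. The potential approximates ωB97M-V/def2-TZVPD. A small network taught on like steps at the potential's target DFT level adjusted the electronic energies and left the geometries unchanged. For everything that comes next, counting starts at the partners' complex, with gas-phase electronic energy.

How high is the climb? The calculation gives a barrier of 19.1 kcal/mol. The blind forecast of 13.0 kcal/mol for the barrier lies 6.1 kcal/mol under the calculated value. Only one starting conformer and arrangement of the partners was followed.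

Next, look at the bonds beside the transferring hydrogen. Inside the imide, the three optimised structures show N1-O2 of length 1.25 Å at the path's reactant end, N1-O2 measuring 1.32 Å in the transition state and N1-O2 measuring 1.36 Å at the path's product end. On the aryl side of C8, you read C9-C8 measuring 1.51 Å at the start of the path, C9-C8 measuring 1.48 Å at the transition state and C9-C8 measuring 1.41 Å at the product end of the path.

What about H8 itself? On the carbon side, you find C8-H8 measuring 1.10 Å in the path's first minimum and C8-H8 measuring 1.29 Å at the saddle point. The guess of 1.30 Å for C8-H8 is 0.01 Å longer than the calculated value. On the oxygen side, the optimised structures have H8-O2 at 0.97 Å at the path's end and H8-O2 measuring 1.28 Å at the transition state. The forecast of 1.21 Å for H8-O2 is 0.07 Å shorter than the calculated value. Zero-point energy is left out of the electronic energies, while a hydrogen moves in this step.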